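Each of the two molecules is a ketene, and the substituents stand on the carbon at the far end of the carbon-carbon double bond. In `CC(C)C=[C:2]=[O:6]` that carbon bears a hydrogen and an isopropyl group, and it is bonded to C2, the carbon that carries the oxygen O6. In `C[C:3](F)=[C:4]=O` that carbon is C3 itself, with a methyl group and a fluorine on it, and its neighbour C4 carries the other oxygen.

What has to change between them? C3-C2 forms and C4-O6 forms. C3-C4 drops to a single bond, and C2-O6 drops to a single bond. The product `CC(C)/C=C1/OC(=O)[C@@]1(C)F` has a four-membered ring of three carbons and one oxygen, with a carbonyl group in the ring and a double bond leading out of it to the carbon with the isopropyl group.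

The step drawn here, read from left to right, is a [2+2] cycloaddition of two ketenes to a 4-alkylidene beta-lactone (the diketene type).

How high is the saddle point between the two ketenes and this ring? For the count, unless something else is named, an energy here is an electronic energy at ωB97M-V/def2-TZVP on geometries from B3LYP-D3(BJ)/def2-SVP in the gas phase, and a barrier is counted from the separated molecules. The step has a 17.5 kcal/mol barrier in electronic energy above the separated molecules at ωB97M-V/def2-TZVP//B3LYP-D3(BJ)/def2-SVP in the gas phase.

Does that number depend on where the count starts? The same saddle point also carries a 21.8 kcal/mol barrier in electronic energy above the complex of the two partners at ωB97M-V/def2-TZVP//B3LYP-D3(BJ)/def2-SVP in the gas phase.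

How far apart do the two zeros lie on the level of the geometries? Counted from the complex of the two partners the barrier in electronic energy at B3LYP-D3(BJ)/def2-SVP in the gas phase is 7.0 kcal/mol higher than counted from the separated molecules. Keep basis-set superposition in mind: with a double-zeta basis, partners that sit close use each other's basis functions, so the complex and the saddle point both come out a few kcal/mol too low relative to the separated molecules.

And what happens to the barrier when the geometries stay as they are and the energy is evaluated in other ways? Side by side, the barrier in electronic energy above the separated molecules in the gas phase, always with the saddle point and the minima on both sides as optimised at B3LYP-D3(BJ)/def2-SVP, comes to 14.5 kcal/mol at B3LYP-D3(BJ)/def2-SVP, 12.9 kcal/mol at PBE0-D3(BJ)/def2-SVP, 20.1 kcal/mol at ωB97X-D/def2-TZVP and 17.5 kcal/mol at ωB97M-V/def2-TZVP.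

How far does each of two of these stand from the level that produced the geometries? On one side, set against B3LYP-D3(BJ)/def2-SVP, PBE0-D3(BJ)/def2-SVP//B3LYP-D3(BJ)/def2-SVP lowers the barrier, counted from the separated molecules, by 1.6 kcal/mol, both in electronic energy in the gas phase. On the other side, set against B3LYP-D3(BJ)/def2-SVP, ωB97X-D/def2-TZVP//B3LYP-D3(BJ)/def2-SVP raises the barrier, counted from the separated molecules, by 5.6 kcal/mol, both in electronic energy in the gas phase.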